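On seeing `C1CCCC1N[c:1]1nc(N)n[c:5](C2CCNCC2)[cH:4]1.[CH3:9]>>C1CC([C:5]2[C@@H:4]([C:1](NC3CCCC3)=NC(N)=N2)[CH3:9])CCN1` the forecaster thought of a methyl radical adding to benzene. The drawing shows an attack of a small carbon radical at a carbon of a six-membered aromatic ring.

The ring of the substrate holds two nitrogens and four carbons. C4 carries a hydrogen and lies between C1, which bears the cyclopentylamino group, and C5, which bears the piperidinyl group. The remaining ring carbon carries the primary amino group. C4-C9 forms, so in the product C4 bears the methyl group beside its hydrogen, and C4-C5 and C1-C4 each drop to a single bond.

The forecaster judged the methyl radical to be close to neutral in polarity, so extra electron density at C4 should give no real help. The amino group on C1 should stabilise the neighbouring spin somewhat and lower the barrier slightly. The groups on C1 and C5 should get slightly in the way of the incoming radical, but the forecaster thought the approach from above the ring would stay open. The forecaster concluded that these effects would nearly cancel. It expected a barrier close to that of a simple arene. The forecaster pictured an early transition state for an exothermic radical addition, and it expected C4-C9 to be long there.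

For the energies, barriers count from the separated molecules, as gas-phase electronic energy. Both geometries and energies were taken from the neural network potential OrbMol v2.

Putting the methyl group onto C4 costs an 8.0 kcal/mol barrier. The blind forecast of 8.0 kcal/mol for the barrier proved right to the printed digit. The overall balance of the step is a -15.1 kcal/mol reaction energy between the separated, relaxed molecules of both sides. The path was followed from a single initial conformer.

The geometry comes next, with the two ring bonds at C4. The optimised structures have C4-C5 at 1.38 Å at the start of the path and C1-C4 at 1.40 Å at the start of the path. The same pair of ring bonds shows C4-C5 at 1.41 Å at the saddle and C1-C4 at 1.43 Å at the saddle. Finally the pair stands at C4-C5 at 1.50 Å at the end of the path and C1-C4 at 1.51 Å in the path's last minimum. The bond to the methyl group comes out with C4-C9 at 1.55 Å in the path's last minimum. The same contact measures C4-C9 at 2.15 Å at the saddle point. The forecast of 2.29 Å for C4-C9 came out 0.14 Å too long. The potential imitates ωB97M-V/def2-TZVPD. To agree with DFT on similar steps, the energy of the separated reactants was raised by four tenths of a kcal/mol.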